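The two bonds that have to break in `O=[S:7]1(=O)[CH2:4][CH:6]=[CH:8][C:1](C2CCC2)=[CH:10][CH2:5]1>>O=[S:7]=O.C1CC(/[C:1](=[CH:8]/[CH:6]=[CH2:4])[CH:10]=[CH2:5])C1` are C4-S7 and C5-S7. As drawn, from left to right, this step is a cheletropic loss of sulfur dioxide from a 2,7-dihydrothiepine 1,1-dioxide to a hexa-1,3,5-triene whose middle double bond is cis along the chain. The reactant is a seven-membered ring that runs from S7 through C4, C6, C8, C1, C10 and C5 back to S7. S7 carries two doubly bonded oxygens and is joined to the methylene carbons C4 and C5. Double bonds are drawn between C6 and C8 and between C1 and C10, and a single bond joins C8 to C1. C1 is the one ring carbon with a substituent, a cyclobutyl group, while C6, C8 and C10 each bear one hydrogen. Every carbon-carbon connection of the triene is already present in the ring. C4-C6, C8-C1 and C10-C5 rise to double bonds. C6-C8 and C1-C10 drop to single bonds. C4 and C5 are now the methylene ends of an open chain, C1 bears its cyclobutyl group on the middle double bond, and S7 departs with its two oxygens as a separate molecule. Both barriers are electronic energies in the gas phase, counted from the reactant at its lowest located minimum, on geometries from B3LYP-D3(BJ)/def2-SVP. 21.4 kcal/mol at B3LYP-D3(BJ)/def2-SVP, 26.3 kcal/mol at B3LYP-D3(BJ)/def2-TZVP: this step's barrier moves by +4.9 kcal/mol between the two. The moves of 137 steps computed alike in its class have the median +4.9 kcal/mol; eight of ten of those steps lie between +4.3 kcal/mol and +5.3 kcal/mol: this step lies inside that span. The class's median added to the barrier at B3LYP-D3(BJ)/def2-SVP estimates the barrier at B3LYP-D3(BJ)/def2-TZVP for a next step computed alike, 0.6 kcal/mol being the allowance: the sum lay that near in eight of ten or more of the steps counted. The bare distance between this step's two barriers is 4.9 kcal/mol; after the median is added the sum, 26.3 kcal/mol, stands 0.0 kcal/mol away, within the allowance. This step belongs to the 137 steps counted. On the same geometries the more reliable ωB97M-V/def2-TZVP gives this step a barrier of 38.6 kcal/mol.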